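Note to self, groups on the reacting atoms in `CC(C)C[C:6](/[CH:1]=[N:5]/C)=[C:9](\C)[CH3:2]>>CC(C)C/[C:6](=[CH:1]/[NH:5]C)[C:9](C)=[CH2:2]`: N5 carries a methyl group, C6 carries an isobutyl group, and C9 carries two methyl groups, one of them C2 with H2 on it.

The step drawn here, read from left to right, is a [1,5] sigmatropic shift of hydrogen from a methyl group, cis to the imine carbon and facing the lone pair of nitrogen, to the nitrogen of a 1-azadiene, giving a dienamine.

On the left stands the azadiene `C/N=C/C(CC(C)C)=C(C)C`. Its N5 is double-bonded to C1, C1 bears one hydrogen and is joined by a single bond to C6, and C6 is double-bonded to C9. C2 has three hydrogens, H2 among them. On the right stands the dienamine `[CH2:2]=[C:9](C)/[C:6](=[CH:1]\[NH:5]C)CC(C)C`, an isomer of the azadiene, with no formal charge drawn on either side. H2-N5 is the new bond, and N5 has three neighbours there: the former H2, C1 and its methyl carbon. H2-C2 is gone, as H2 passes from C2 to N5, and C2 is a methylene end with two hydrogens. C2-C9 rises to a double bond. C6-C1 rises to a double bond. C9-C6 drops to a single bond. C1-N5 drops to a single bond. On the product side, C9 has C2, C6 and its methyl carbon as neighbours, and C6 has C1, C9 and the isobutyl group.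

A reaction energy is the difference between the reactant and the product, each at its lowest located minimum; electronic energies in the gas phase are used throughout; one set of geometries, optimised at B3LYP-D3(BJ)/def2-SVP, serves both levels.

For this step the calculation gives a reaction energy of 3.8 kcal/mol at M06-2X/def2-TZVP and of 4.5 kcal/mol at ωB97M-V/def2-TZVP: the reaction energy shifts by +0.7 kcal/mol.

For this class (71 counted steps), the median shift is +1.1 kcal/mol and eight of ten fall between +0.7 kcal/mol and +1.4 kcal/mol; this step, one of those counted, lies at the lower end of that span.

For a further step of this class, add 1.1 kcal/mol to its reaction energy at M06-2X/def2-TZVP to estimate the one at ωB97M-V/def2-TZVP, usually to within 0.4 kcal/mol, that span's farthest reach from its median; the margin is on the shift between the two levels alone, not on how accurate either level is.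

For this step the rule yields 3.8 kcal/mol plus 1.1 kcal/mol, that is 4.9 kcal/mol; at ωB97M-V/def2-TZVP the calculation gives 4.5 kcal/mol; 0.4 kcal/mol apart, inside the margin.

How often such an estimate holds was counted on some computed cases of the class; for further cases it may hold less often.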